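We change one group and nothing else. On the aryl ring of `Brc1ccccc1[C:6]1=[CH:2][C:10](=[O:5])[C:8](=[O:4])[O:3]1` stands a bromo group, and in the same place in `c1ccc([C:6]2=[CH:2][C:10](=[O:5])[C:8](=[O:4])[O:3]2)c(C2OCCO2)c1` stands a 1,3-dioxolan-2-yl group. Each molecule holds a five-membered ring, and that ring carries the aryl ring.

Let us write the step out for the bromo member: `Brc1ccccc1[C:6]1=[CH:2][C:10](=[O:5])[C:8](=[O:4])[O:3]1>>Brc1ccccc1[C:6]([CH:2]=[C:10]=[O:5])=[O:3].[C-:8]#[O+:4]`. Reading it forward, O3-C8 breaks and C8-C10 breaks, and C8 leaves with O4 as carbon monoxide. In the same step O3-C6 rises to a double bond, C2-C6 drops to a single bond, C10-C2 rises to a double bond and O4-C8 rises to a triple bond. The 1,3-dioxolan-2-yl member breaks the same two bonds.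

Where does the change sit? The varied group is on the aryl carbon next to the one that carries C6. C6 itself keeps its three neighbours, and the group touches neither O3, C8 nor C10: it stands several bonds off from the bonds that break. What does a group out there do to the barrier? And what does it do to the way the ring comes apart?

One convention for the board: unless something else is named, an energy here is an electronic energy at ωB97M-V/def2-TZVP on geometries from B3LYP-D3(BJ)/def2-SVP in the gas phase, and a barrier is counted from the reactant at its lowest located minimum. In the calculation, from the 1,3-dioxolan-2-yl member to the bromo member the barrier in electronic energy above the reactant at its lowest located minimum at ωB97M-V/def2-TZVP//B3LYP-D3(BJ)/def2-SVP in the gas phase goes down by 1.3 kcal/mol, from 29.1 kcal/mol to 27.8 kcal/mol.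

Now each transition state, one at a time. By bond order is meant the Wiberg bond order in the IAO basis, by charge the IAO charge, at B3LYP-D3(BJ)/def2-SVP. O3 is the ring atom bonded to C6, and C6 carries the aryl ring. We ask about O3-C8, then about C8-C10, the other bond at C8. Which of the two has come further in each member? At the transition state of the bromo member, C8-C10 is less advanced than O3-C8, and at the transition state of the 1,3-dioxolan-2-yl member, C8-C10 is less advanced than O3-C8.

How far has each bond come, and what charge sits on the atoms that lose bonds? Setting the members beside each other, the two members are about the same in the share of its change in bond order that O3-C8 has made, the share of its change in bond order that C8-C10 has made, the charge on O3, the charge on C8 and the charge on C10, all at the transition state. Where on the path do these saddle points stand? The transition state is late in both members.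

And where does the step end, with the separate molecules on the right of the arrow? The reaction energy in electronic energy between the separate, relaxed molecules of the two sides at ωB97M-V/def2-TZVP//B3LYP-D3(BJ)/def2-SVP in the gas phase for the 1,3-dioxolan-2-yl member, 14.4 kcal/mol, and that for the bromo member, 13.6 kcal/mol, are about the same. To close the board, the barrier in electronic energy above the reactant at its lowest located minimum at B3LYP-D3(BJ)/def2-SVP in the gas phase for the bromo member, 28.8 kcal/mol, is lower than that for the 1,3-dioxolan-2-yl member, 29.9 kcal/mol.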